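The bonds to make and break stand in the drawing: `O=[C:5]1[CH2:6][CH:2]=[C:7]1c1ncco1>>O=[C:5]=[C:7](c1ncco1)[CH:2]=[CH2:6]`. C5-C6 breaks, and that opens the four-membered ring of C5, C6, C2 and C7. C5-C7 rises to a double bond, which leaves C5 doubly bonded to its oxygen and to C7. C2-C6 rises to a double bond as well, and C6 becomes a methylene end. C7-C2 drops to a single bond. No new pair of atoms gets joined: three of the four changes are changes of order between neighbours, and the five-membered ring with oxygen and nitrogen stays as drawn on C7.

The step drawn here, read from left to right, is an electrocyclic ring opening of a cyclobutenone to a vinylketene.

The saddle point and the minima on both sides were optimised at B3LYP-D3(BJ)/def2-SVP in the gas phase, and each other level named here is a single point on those structures. How high is the barrier to this opening? Which side of the step lies lower in energy? And how far apart do the numbers stand from one level to the next? Energies are given in electronic energy at B3LYP-D3(BJ)/def2-SVP in the gas phase, unless something else is named, and a barrier is counted from the reactant at its lowest located minimum.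

Start with the differences, the thing a reader of a paper wants in hand when a barrier comes with a level attached. First the dispersion term: at B3LYP-D3(BJ)/def2-SVP, in electronic energy, the D3(BJ) dispersion term moves the barrier, counted from the reactant at its lowest located minimum, by 0.4 kcal/mol, which counts as about the same. Next comes a level with another basis set: in electronic energy in the gas phase, the change from B3LYP-D3(BJ)/def2-SVP to B3LYP-D3(BJ)/6-31G(d)//B3LYP-D3(BJ)/def2-SVP moves the barrier, counted from the reactant at its lowest located minimum, by 0.6 kcal/mol, which counts as about the same. Then comes a level with another functional and another basis set: in electronic energy in the gas phase, the change from B3LYP-D3(BJ)/def2-SVP to ωB97M-V/def2-TZVP//B3LYP-D3(BJ)/def2-SVP raises the barrier, counted from the reactant at its lowest located minimum, by 2.7 kcal/mol. The last level keeps the basis set of the geometry's own level and has another functional: in electronic energy in the gas phase, the change from B3LYP-D3(BJ)/def2-SVP to ωB97X-D/def2-SVP//B3LYP-D3(BJ)/def2-SVP raises the barrier, counted from the reactant at its lowest located minimum, by 4.7 kcal/mol.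

Now the barriers themselves, in the same order. Opening the ring costs a 24.9 kcal/mol barrier in electronic energy above the reactant at its lowest located minimum at B3LYP-D3(BJ)/def2-SVP in the gas phase. Leaving out the dispersion term, the calculation has a 25.3 kcal/mol barrier in electronic energy above the reactant at its lowest located minimum at B3LYP/def2-SVP//B3LYP-D3(BJ)/def2-SVP in the gas phase. The change of basis set brings a 25.5 kcal/mol barrier in electronic energy above the reactant at its lowest located minimum at B3LYP-D3(BJ)/6-31G(d)//B3LYP-D3(BJ)/def2-SVP in the gas phase. The next single point comes to a 27.6 kcal/mol barrier in electronic energy above the reactant at its lowest located minimum at ωB97M-V/def2-TZVP//B3LYP-D3(BJ)/def2-SVP in the gas phase. The series ends with a 29.6 kcal/mol barrier in electronic energy above the reactant at its lowest located minimum at ωB97X-D/def2-SVP//B3LYP-D3(BJ)/def2-SVP in the gas phase.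

That leaves the open chain set against the ring, level by level in the same order. The step comes out at a -3.6 kcal/mol reaction energy in electronic energy between the separate, relaxed molecules of the two sides at B3LYP-D3(BJ)/def2-SVP in the gas phase. Leaving out the dispersion term, the figure is a -2.7 kcal/mol reaction energy in electronic energy between the separate, relaxed molecules of the two sides at B3LYP/def2-SVP//B3LYP-D3(BJ)/def2-SVP in the gas phase. The change of basis set brings a -1.4 kcal/mol reaction energy in electronic energy between the separate, relaxed molecules of the two sides at B3LYP-D3(BJ)/6-31G(d)//B3LYP-D3(BJ)/def2-SVP in the gas phase. The next single point has a -1.6 kcal/mol reaction energy in electronic energy between the separate, relaxed molecules of the two sides at ωB97M-V/def2-TZVP//B3LYP-D3(BJ)/def2-SVP in the gas phase. The last level in the series has a 1.0 kcal/mol reaction energy in electronic energy between the separate, relaxed molecules of the two sides at ωB97X-D/def2-SVP//B3LYP-D3(BJ)/def2-SVP in the gas phase.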